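We begin with the frontier orbitals of the two molecules on our board, `O=[C:6]=[C:4](F)F.FC(F)(F)[C:7]#[C:2]Cl>>O=[C:6]1[C:4](F)(F)[C:2](Cl)=[C:7]1C(F)(F)F`, where partner A is `O=[C:6]=[C:4](F)F`, which bears C4 and C6, and partner B is `FC(F)(F)[C:7]#[C:2]Cl`, which bears C2 and C7. A note in the corner of the board, so that we can leave it there: the setting, unless another is named: electronic energy, ωB97M-V/def2-TZVP//B3LYP-D3(BJ)/def2-SVP, the gas phase, with a barrier measured from the separated molecules.

Which of the two gives electrons to the other? Partner A brings the HOMO of partner A at -6.6 eV at B3LYP-D3(BJ)/def2-SVP and the LUMO of partner A at -2.8 eV at B3LYP-D3(BJ)/def2-SVP. Partner B brings the HOMO of partner B at -8.3 eV at B3LYP-D3(BJ)/def2-SVP and the LUMO of partner B at -0.3 eV at B3LYP-D3(BJ)/def2-SVP. Pairing them across the board, the gap from the HOMO of partner B to the LUMO of partner A at B3LYP-D3(BJ)/def2-SVP, 5.6 eV, is smaller than the gap from the HOMO of partner A to the LUMO of partner B at B3LYP-D3(BJ)/def2-SVP, 6.3 eV.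

Now let us read the drawing. As drawn, from left to right, this step is a [2+2] cycloaddition of a ketene with an alkyne to a cyclobutenone. Two bonds form, C4-C2 and C6-C7, and the product is a ring of four carbons. C4-C6 drops to a single bond. C7-C2 is drawn triple on the left and double on the right. C4 carries two fluorines, C6 carries the oxygen, C2 carries the chlorine and C7 carries the trifluoromethyl group. Do the two new bonds form evenly, or does one of them open the way? And what does it cost to bring these two partners into shape?

Let us go to the saddle point, which has a single imaginary frequency of 328i cm-1. The optimised structure has lengths of 2.97 Å for C4-C2 and 2.00 Å for C6-C7 at the transition state. To say how far each bond has come, we need a second note: by bond order is meant the Wiberg bond order in the IAO basis, by charge the IAO charge, at B3LYP-D3(BJ)/def2-SVP. C4-C2 has covered 8% of the way to its product bond order at the transition state, and C6-C7 has covered 31% of the way to its product bond order. Of the stretching of the two forming bonds in the imaginary mode, C6-C7 makes up 96%. As for the sequence, along the path C6-C7 changes before C4-C2. The path runs in two stages through a single transition state, with no minimum between them. Where does the saddle point lie between the two ends? This is an early transition state.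

Has charge moved across by this point? Partner B has given up 0.14 e of charge at the transition state, and partner A has taken up 0.14 e of charge at the transition state.

Now the price of bending each partner. The electronic distortion energy of partner A at B3LYP-D3(BJ)/def2-SVP in the gas phase, 11.2 kcal/mol, is larger than that of partner B, 4.7 kcal/mol. And what do the two bent partners do for each other? Between them the calculation finds an electronic interaction energy of -9.7 kcal/mol between the two distorted partners at the transition state at B3LYP-D3(BJ)/def2-SVP in the gas phase.

How high is the climb at our working setting? We arrive at a 12.2 kcal/mol barrier in electronic energy above the separated molecules at ωB97M-V/def2-TZVP//B3LYP-D3(BJ)/def2-SVP in the gas phase. And where does the step end? The path closes with a reaction energy that comes to -78.2 kcal/mol in electronic energy between the separate, relaxed molecules of the two sides at ωB97M-V/def2-TZVP//B3LYP-D3(BJ)/def2-SVP in the gas phase.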